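`CC(C)[N:5]=[N+:1]=[N-:4].COC(=O)[C:3]#[N:8]`

An isopropyl group sits on N5, the substituted end of the azide `CC(C)[N:5]=[N+:1]=[N-:4]`, and C3, the carbon of the cyano group in `COC(=O)[C:3]#[N:8]`, carries a methyl ester group through its carbonyl carbon. N4, the other end of the azide, carries a formal negative charge, and N1 between the two ends carries a formal positive charge. N8 is the nitrogen of the cyano group. The product as drawn is `COC(=O)[c:3]1[n:5](C(C)C)[n:1][n:4][n:8]1`.

As drawn, from left to right, this step is a 1,3-dipolar cycloaddition of an organic azide to a cyano group.

Which atoms join? Two bonds form: N5-C3 closes between the substituted azide end and the cyano carbon, and N4-N8 closes between the other azide end and the cyano nitrogen.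

What becomes of the bonds already drawn between the reacting atoms? C3-N8 is a triple bond in the reactant and N5-N1 and N1-N4 are double bonds, and each becomes a bond of the new ring.

What is new in the product? It has a five-membered ring of one carbon and four nitrogens. The ring carbon C3 now bears the ester group and N5, and the ring nitrogen N5 bears the isopropyl group and C3.

Electronic energies in the gas phase, barriers from the separated molecules; both levels on geometries from B3LYP-D3(BJ)/def2-SVP. 14.0 kcal/mol at B3LYP-D3(BJ)/def2-SVP, 19.5 kcal/mol at ωB97M-V/def2-TZVP: this step's barrier moves by +5.5 kcal/mol between the two. That move has a median of +5.5 kcal/mol in its class (31 steps computed alike) and runs from +4.8 kcal/mol to +8.6 kcal/mol in eight of ten: this step lies inside that span. For a next step computed alike, put the ωB97M-V/def2-TZVP barrier at the B3LYP-D3(BJ)/def2-SVP barrier plus the class's median, allowance 3.1 kcal/mol: eight of ten or more of the counted steps lay inside. Before anything is added, this step's two barriers stand 5.5 kcal/mol apart; counting the median in, the sum is 19.5 kcal/mol, the distance 0.0 kcal/mol: within the allowance. This step is itself among the 31 steps counted.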